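The forecaster could see the structures, the bonds that change, the level and the medium, but it could see no number of the calculation. The step as drawn is `O=[S@:9]1[CH2:1][CH:3]=[CH:2][C@@H:6](c2ncco2)[O:4]1>>O=[S:9]=[O:4].c1coc(/[CH:6]=[CH:2]\[CH:3]=[CH2:1])n1`. The step drawn here, read from left to right, is a retro-hetero-Diels-Alder loss of sulfur dioxide from a sultine to a diene.

What can anyone read off this drawing? The ring of the reactant holds six atoms: S9, C1, C3, C2, C6 and O4. S9 carries a further oxygen outside the ring, C6 carries the oxazole ring, and C1 is a methylene end. C3 and C2 share the one double bond of the ring. Two bonds break, C1-S9 and C6-O4. C1-C3 rises to a double bond, and so does C2-C6, while C3-C2 drops to a single bond. O4-S9 rises to a double bond in the sulfur dioxide that leaves. The drawing stops there. Three things still have to be known: how long the two breaking bonds are at the transition state, how far the step has come at that point, and how high the climb is.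

The forecaster reasoned that sulfur dioxide would be a very stable product. The conjugated diene capped by the oxazole ring should be a good leaving fragment, and the products should lie above the reactant by a small margin. The forecaster inferred a figure for the barrier from these points. The forecaster expected a central transition state, with the bond extensions roughly midway between the two ends. For the lengths, the forecaster argued that cleavage of C6-O4 would develop partial positive character at C6, and that the oxazole ring could delocalize it. C6-O4 should therefore be the more advanced of the two in its rupture. C1-S9 was thought to lag slightly, though growing double-bond character between sulfur and oxygen should aid its breaking. It should also start from a longer equilibrium distance, so its stretch at the transition state should be the larger one.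

Now the calculation, one question at a time. How long is the carbon-sulfur bond? The optimised structures have C1-S9 measuring 1.89 Å at the reactant end of the path and C1-S9 measuring 2.20 Å at the transition state. The forecast of 2.40 Å for C1-S9 is 0.20 Å longer than the calculated value.

The carbon-oxygen bond needs the same check. Here the structures show C6-O4 measuring 1.45 Å at the reactant end of the path and C6-O4 measuring 1.99 Å at the transition state. The forecast of 2.12 Å for C6-O4 is 0.13 Å longer than the calculated value and counts as a hit. The guess that C1-S9 would have the larger stretch does not hold: it remains the longer bond, but C6-O4 has lengthened more.

Lengths are one measure, and the bonding that remains is another. The bond orders are of Wiberg's kind, in the IAO basis and the charges are IAO charges, at B3LYP-D3(BJ)/def2-SVP. What is left of each breaking bond? The bond order of C1-S9 at the transition state, 0.49, is larger than that of C6-O4, 0.37. Along the carbon chain stand a C1-C3 bond order of 1.31 at the transition state, a C2-C6 bond order of 1.30 and a C3-C2 bond order of 1.54. The sulfur end shows an O4-S9 bond order of 1.08.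

How far has each breaking bond come? C6-O4 stands at 59% of its change in bond order, and C1-S9 stands at 40% of its change in bond order. C6-O4 is further along than C1-S9 at the transition state. The two breaking bonds have made 50% of their change in bond order on average at the transition state. The blind forecast that the transition state would be central holds: this is a central transition state. And how does the path run? Along the path the bonds change in one stage, with a synchronicity of 0.81 at the transition state.

That leaves the height of the climb, and a height means nothing until its terms are fixed. Barriers are counted from the reactant at its lowest located minimum; unless something else is named they are given in electronic energy, in the gas phase, at M06-2X/def2-TZVP//B3LYP-D3(BJ)/def2-SVP. The path computed for this step runs through the exo saddle point. What separates the two ends of the step? The step carries a reaction energy of 4.3 kcal/mol in electronic energy between the separate, relaxed molecules of the two sides at M06-2X/def2-TZVP//B3LYP-D3(BJ)/def2-SVP in the gas phase.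

Does the medium move the barrier? Going from the gas phase to the SMD (solvation model based on density) continuum model of acetonitrile at B3LYP-D3(BJ)/def2-SVP, in electronic energy, moves the barrier, counted from the reactant at its lowest located minimum, by 1.0 kcal/mol, which counts as about the same. Going from the gas phase to the SMD (solvation model based on density) continuum model of toluene at B3LYP-D3(BJ)/def2-SVP, in electronic energy, moves the barrier, counted from the reactant at its lowest located minimum, by 0.3 kcal/mol, which counts as about the same.

How much hangs on the choice of method? With the saddle point and the minima on both sides kept as optimised at B3LYP-D3(BJ)/def2-SVP, the barrier in electronic energy above the reactant at its lowest located minimum in the gas phase comes to 17.3 kcal/mol at B3LYP-D3(BJ)/def2-SVP, 17.7 kcal/mol at B3LYP/6-31G(d), 23.0 kcal/mol at PBE0-D3(BJ)/def2-SVP, 24.7 kcal/mol at ωB97X-D/6-311+G(d,p) and 25.4 kcal/mol at M06-2X/def2-TZVP. The blind forecast of 26.0 kcal/mol for the barrier in electronic energy above the reactant at its lowest located minimum at M06-2X/def2-TZVP//B3LYP-D3(BJ)/def2-SVP in the gas phase lies 0.6 kcal/mol over the calculated value and counts as a hit.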